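The bonds to make and break stand in `C=[CH:9]C.C[C:8](=O)[O:6]O>>C=[C:9](C)[C:8](C)=O.O[OH:6]`: C8-C9 forms, O6-H9 forms, C9-H9 breaks, C8-O6 breaks. The class of this step gathers steps that start from two molecules, drawn from a public data set and recomputed alike, in each of which, as here, a carbon-carbon bond forms, a hydrogen-oxygen bond forms, a carbon-hydrogen bond breaks and a carbon-oxygen bond breaks. Of a structure only the changing bonds, and which of them have an atom in common, decide on membership; 10 non-hydrogen atoms is the largest member's size.

What does the first molecule bring? The first molecule, `C=[CH:9]C`, is propene. C9 is its middle carbon: it carries H9 and a methyl group, and it stands in a double bond to a methylene end.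

What does the second molecule bring? `C[C:8](=O)[O:6]O` is peracetic acid. C8 is its carbonyl carbon, and it carries a methyl group and a doubly bonded oxygen as well as O6. O6 has one further neighbour, the oxygen of a hydroxyl group, joined by an oxygen-oxygen bond.

What shape do the reacting atoms take at the saddle point? There C9, H9, O6 and C8 form a ring of four atoms.

What is new in the products? `C=[C:9](C)[C:8](C)=O` is a ketone: C9 now bears C8 where H9 stood, and C8 now bears C9 where O6 stood. `O[OH:6]` is hydrogen peroxide, in which O6 now bears the former H9.

On geometries from B3LYP-D3(BJ)/def2-SVP throughout: electronic energies in the gas phase, with barriers from the separated molecules.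

The barrier of this step: 72.8 kcal/mol at B3LYP/def2-SVP; 66.9 kcal/mol at B3LYP-D3(BJ)/def2-SVP; the move, -5.9 kcal/mol. Of its class 72 steps are computed alike: for them that move has a median of -5.5 kcal/mol, and eight of ten lie between -7.0 kcal/mol and -4.1 kcal/mol: this step lies inside that span. The barrier at B3LYP-D3(BJ)/def2-SVP of a next step computed alike is estimated by its barrier at B3LYP/def2-SVP with the class's median added, give or take 1.5 kcal/mol: eight of ten or more of the counted steps lay inside. If nothing is added, this step's barrier at B3LYP/def2-SVP is 5.9 kcal/mol off the one at B3LYP-D3(BJ)/def2-SVP; adding the median gives 67.3 kcal/mol and leaves 0.4 kcal/mol: within the allowance. This step belongs to the 72 steps counted.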